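Which groups sit on the reacting atoms? An amino group and an ethyl group share one end of a carbon-carbon double bond, and a hydrogen and an amidine group share the other end, as the drawn reaction has it: `[H]/N=C(N)\[CH:3]=[C:4](\[NH2:8])[CH2:7]C>>[H]/N=C(/N)[CH:3]([C-:4]=[NH2+:8])[CH2:7]C`. In this step, as in every member of its class, a carbon-carbon bond forms, a carbon-carbon bond breaks, a carbon-nitrogen single bond becomes a double bond and a carbon-carbon double bond becomes a single bond; the members are steps that start from one molecule, all from a public data set and recomputed here. For the class it counts which bonds change and which of them share an atom, nothing else in the molecule; no member has more than 10 non-hydrogen atoms.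

Which atoms are these in the reactant? C3 carries one hydrogen and the amidine carbon, which holds an imine nitrogen and an amino nitrogen. C4 carries N8, an amino nitrogen with two hydrogens, and C7, the methylene carbon of the ethyl group. C3 and C4 are joined by the double bond. The molecule is open-chain and neutral.

Which bonds change, and between which atoms? C7-C3 forms and C7-C4 breaks. C4-C3 drops to a single bond. C4-N8 rises to a double bond. At the saddle point C3, C4 and C7 form a three-membered ring, and N8 lies outside it.

What is new in the product? C3 is a saturated carbon bearing the ethyl group. C4 has two neighbours, C3 and N8, and a formal negative charge, and N8 carries a formal positive charge.

One level throughout, B3LYP-D3(BJ)/def2-SVP, gas phase, geometries and harmonic frequencies included; in this class one molecule passes through the saddle point; each barrier is taken from the minimum at the reactant end of the path. The energy that vibrations keep at absolute zero, the zero-point energy, differs between starting point and saddle point: that difference is added to the electronic barrier. This step's barrier goes from 79.5 kcal/mol in electronic energy to 76.8 kcal/mol with zero-point energy: by -2.7 kcal/mol. 110 steps counted for the class: a median correction of -2.0 kcal/mol, four in five between -2.6 kcal/mol and -1.6 kcal/mol; this step's correction lies under that range. On a further step of the class take 2.0 kcal/mol off the electronic barrier and keep a margin of 0.6 kcal/mol: that held in at least four of five counted steps. The rule's answer for this step is 77.5 kcal/mol, the calculated barrier 76.8 kcal/mol; they part by 0.7 kcal/mol: outside the margin.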